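In the drawn structures of `OC(=O)[C@H](CCN/C(=N\[H])CCCOC)NC(c1ccc(cc1)-[c:5]1[n:11][n:6][c:4]([n:8][n:3]1)C)=O.[CH2:7]=[CH:1]OC>>C(c1ccc([C@:5]23[N:3]=[N:8][C@:4]([N:6]=[N:11]2)([C@@H:1]([CH2:7]3)OC)C)cc1)(=O)N[C@H](C(=O)O)CCN/C(=N\[H])CCCOC`, C5 bears an aryl group with a para amide, C4 bears a methyl group, C1 bears a methoxy group, and C7 is the terminal methylene of the alkene. The six-membered ring of the substrate holds four nitrogen atoms and two carbon atoms. Two bonds form, C5-C7 and C4-C1. In the product C7-C1 is a single bond, while N3-N8 and N6-N11 are double bonds. This is a cycloaddition of an alkene to a tetrazine, as far as the bicycle that still holds nitrogen.

The forecaster was shown the structures, the changing bonds, the method and the questions, but no number. The forecaster reasoned that donation from the methoxy group makes C7 the nucleophilic end of the alkene and gives C1 cationic character. It expected C7 to attack C5. The forecaster thought the methyl group on C4 makes that carbon slightly less electrophilic. C5-C7 should thus be clearly shorter than C4-C1 at the transition state. For the height of the step, the forecaster thought the low-lying empty orbital of the tetrazine ring well matched to the filled orbital of the methyl vinyl ether. It reasoned that the ring must be disrupted. The methyl and aryl substituents should raise the barrier slightly, and dispersion attraction in the gas phase should lower it. The origin of both energies and geometries is OrbMol v2, a neural network potential. The potential stands in for ωB97M-V with def2-TZVPD. A small network taught on related steps at the potential's target DFT level corrected geometries and energies alike.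

The transition state has lengths of 1.99 Å for C5-C7 and 2.22 Å for C4-C1 in the transition state. The guess of 2.05 Å for C5-C7 turned out 0.06 Å too long. As to C4-C1, the guess of 2.45 Å for C4-C1 proved 0.23 Å too long. Set beside these stand C5-C7 measuring 1.55 Å at the path's product end and C4-C1 measuring 1.56 Å at the end of the path.

How far have the bonds changed at the saddle point? GFN2-xTB provided both the charges and the Wiberg bond orders. The two forming bonds show C5-C7 with a bond order of 0.41 at the saddle point and C4-C1 with a bond order of 0.25. The alkene carbons show C7-C1 with a bond order of 1.44. Inside the ring, the two nitrogen pairs show N3-N8 with a bond order of 1.56 and N6-N11 with a bond order of 1.54. Which partner gives up charge? The methyl vinyl ether has given up electron density at the transition state, and the substrate has taken up electron density at the saddle point.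

How high is the step? Gas-phase electronic energy is meant, measured from the separate molecules. The climb comes out as an activation barrier of 14.9 kcal/mol. The blind guess of 11.0 kcal/mol for the barrier turned out 3.9 kcal/mol too low. For the bicycle, the computation shows an energy change of -17.3 kcal/mol, between the isolated, relaxed molecules of the two sides. The barrier rests on one starting conformer.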